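The reaction as drawn, `C1CC([C:9]#[N+:3][S-:8])C1.CC(C)(C)[C:1]#[CH:6]>>CC(C)(C)[c:1]1[c:9](C2CCC2)[n:3][s:8][cH:6]1`, has a cyclobutyl group on the nitrile carbon C9 and a tert-butyl group on the alkyne carbon C1, while the other alkyne carbon, C6, bears one hydrogen. As drawn, from left to right, this step is a 1,3-dipolar cycloaddition of a nitrile sulfide to an alkyne. The nitrile sulfide `[S-:8][N+:3]#[C:9]C1CCC1` is a chain of three atoms, C9, N3 and S8. C9 is triple-bonded to N3, N3 carries a formal positive charge, and S8, at the end of the chain, carries a formal negative charge and bears no substituent. The cyclobutyl group is a four-membered carbon ring, attached through one of its carbons. The alkyne `[CH:6]#[C:1]C(C)(C)C` is a terminal one: C1 and C6 are joined by a triple bond, and the quaternary carbon of the tert-butyl group, with its three methyl groups, is attached to C1. Each end of the chain meets one end of the alkyne. C9 bonds to C1 and S8 bonds to C6, so two new bonds form, one carbon-carbon and one carbon-sulfur. N3, the middle atom of the chain, takes part in neither of them. C9-N3 and C1-C6 stay in place as bonds of the new ring, and neither remains triple. The product `CC(C)(C)[c:1]1[cH:6][s:8][n:3][c:9]1C1CCC1` holds a new five-membered ring of one sulfur, one nitrogen and three carbons, and the formal charges of the chain are gone from it. In this ring S8 now bears N3 and C6, C9 bears the cyclobutyl group, C1 bears the tert-butyl group, and C6 keeps its hydrogen. Barriers from the separated molecules, in electronic energy, in the gas phase, on geometries optimised at B3LYP-D3(BJ)/def2-SVP. This step's barrier reads 17.6 kcal/mol at M06-2X/def2-TZVP and 15.5 kcal/mol at ωB97M-V/def2-TZVP, a move by -2.1 kcal/mol. Eight of ten of the 298 steps of its class computed alike show a move between -2.5 kcal/mol and -1.2 kcal/mol, with a median of -1.8 kcal/mol: this step lies inside that span. In eight of ten or more of these steps the class's median, added to the barrier at M06-2X/def2-TZVP, gave the barrier at ωB97M-V/def2-TZVP to within 0.7 kcal/mol: on a next step of the class computed alike allow for that much. This step's own sum, 15.8 kcal/mol, misses its barrier at ωB97M-V/def2-TZVP by 0.3 kcal/mol: within the allowance.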